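Two bonds have to be made in `CCOC(=O)[C:9]#[N+:4][S-:5].CC(C)(C)[C:7]#[CH:2]>>CCOC(=O)[c:9]1[n:4][s:5][cH:2][c:7]1C(C)(C)C`: C9-C7 and S5-C2. As drawn, from left to right, this step is a 1,3-dipolar cycloaddition of a nitrile sulfide to an alkyne. The nitrile sulfide is a chain of three reacting atoms. C9 is triple-bonded to N4, which carries a formal positive charge, and S5, singly bonded to N4, carries a formal negative charge. C9 also bears the ethyl ester group through its carbonyl carbon. In the alkyne, the triple bond is C7-C2: C2 is the terminal carbon and carries one hydrogen, and C7 bears the tert-butyl group. The carbon of the nitrile sulfide bonds to the substituted alkyne carbon, and the sulfur bonds to the terminal alkyne carbon. This closes a five-membered ring of C9, N4, S5, C2 and C7, an isothiazole with no formal charges. C9-N4 and C7-C2, triple bonds in the reactants, are each drawn as double bonds in this ring. The ester group and the tert-butyl group stand on neighbouring ring carbons. No structure was relaxed in a solvent model: each such model acts on the gas-phase geometries as they are; barriers are told in electronic energy, at B3LYP-D3(BJ)/def2-SVP; the zero of every barrier is the separated molecules. This step's barrier is 8.5 kcal/mol in the gas phase and 10.0 kcal/mol in a conductor-like polarizable continuum model of acetonitrile; that makes a shift of +1.5 kcal/mol. Taking the 413 counted steps of the class together, the barrier shifts by a median of +2.5 kcal/mol, in eight of ten steps by +1.9 kcal/mol to +3.8 kcal/mol; this step, itself counted, lies below that span. With a further step of the class in view, add 2.5 kcal/mol to its barrier in the gas phase to estimate the one in the conductor-like model of acetonitrile, the margin being 1.3 kcal/mol (so far does the span reach from its median); the margin is as wide as the shift scatters in the class and says nothing of a model's accuracy; more than half of the median shift is margin here (1.3 kcal/mol of 2.5 kcal/mol): the direction carries to a further step, the size much less so. With this step's own numbers the rule reads 8.5 kcal/mol plus 2.5 kcal/mol, or 11.0 kcal/mol; the calculation in the conductor-like model of acetonitrile gives 10.0 kcal/mol; the two lie 1.0 kcal/mol apart, inside the margin; the barrier in the gas phase, left as it is, lies 1.5 kcal/mol from the value computed in the conductor-like model of acetonitrile; the margin goes by the span's longer side, so a step past the end that lies nearer the median may still be inside it.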